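We start with what the drawing gives us, and we take the isopropyl member as our example: `CC(C)c1ccc(-[c:6]2[n:2][s:8][c:7](=O)[o:5]2)o1>>CC(C)c1ccc([C:6]#[N+:2][S-:8])o1.O=[C:7]=[O:5]`. In the heterocycle, C6 carries a furan ring and is bonded to both N2 and O5. C7 carries the carbonyl oxygen and sits between O5 and S8, and N2 closes the ring by joining C6 to S8. Reading across the arrow, C6-O5 breaks and S8-C7 breaks. C7-O5 rises to a double bond in the carbon dioxide that leaves, C6-N2 rises to a triple bond, and the remaining chain ends in C6, N2 and S8.

Now the one change. The isopropyl group stands on the furan carbon at the other side of the ring oxygen from the carbon bonded to C6. The partner molecule, `O=c1oc(-c2ccc(-c3cc(F)cc(F)c3)o2)ns1`, has a 3,5-difluorophenyl group on that same furan carbon. We are looking at a group on no atom that loses a bond, and on no neighbour of one: it is further off, across the furan.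

That leaves us with some open questions. Does a change at that distance reach the barrier at all? Does it reach both breaking bonds, or one of them? Does the step end in the same place?

We begin with the barrier. Unless something else is named, an energy here is an electronic energy at ωB97M-V/def2-TZVP on geometries from B3LYP-D3(BJ)/def2-SVP in the gas phase, and a barrier is counted from the reactant at its lowest located minimum. On that footing, from the 3,5-difluorophenyl member to the isopropyl member the barrier in electronic energy above the reactant at its lowest located minimum at ωB97M-V/def2-TZVP//B3LYP-D3(BJ)/def2-SVP in the gas phase goes down by 1.7 kcal/mol, from 43.9 kcal/mol to 42.2 kcal/mol.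

Let us look at each saddle point in turn, and for the bonds and atoms we need one definition on the board: by bond order is meant the Wiberg bond order in the IAO basis, by charge the IAO charge, at B3LYP-D3(BJ)/def2-SVP. The furan is bonded to C6, and the bond to ask about now is C6-O5. The optimised isopropyl structure has 2.04 Å for C6-O5 and 2.17 Å for S8-C7 at the transition state of the isopropyl member. The 3,5-difluorophenyl structure has 2.02 Å for C6-O5 and 2.23 Å for S8-C7 at the transition state of the 3,5-difluorophenyl member. Setting the two side by side, the two members are about the same in the C6-O5 distance, the charge on C6, the charge on S8, the charge on C7 and the charge on O5, all at the transition state.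

Then S8-C7, at the other end of the ring. Here the calculation separates the pair: S8-C7 at the transition state of the isopropyl member, 2.17 Å, is shorter than that bond at the transition state of the 3,5-difluorophenyl member, 2.23 Å.

How do the two breaking bonds stand relative to each other within each member? At the transition state of the isopropyl member, C6-O5 is further along than S8-C7, and at the transition state of the 3,5-difluorophenyl member, C6-O5 is further along than S8-C7.

Where on the path does the saddle point lie? The transition state is late in both members.

And where does the step end? The reaction energy in electronic energy between the separate, relaxed molecules of the two sides at ωB97M-V/def2-TZVP//B3LYP-D3(BJ)/def2-SVP in the gas phase for the 3,5-difluorophenyl member, 22.2 kcal/mol, and that for the isopropyl member, 21.6 kcal/mol, are about the same.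

On the last line of the board we put a second pair of barriers beside the first: the barrier in electronic energy above the reactant at its lowest located minimum at B3LYP-D3(BJ)/def2-SVP in the gas phase for the 3,5-difluorophenyl member, 35.4 kcal/mol, and that for the isopropyl member, 34.7 kcal/mol, are about the same.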